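The bonds to be made in `O=c1o[cH:9][cH:3][cH:5][cH:1]1.CO/[CH:6]=[CH:4]\C>>CO[C@H:6]1[C@@H:1]2C(=O)O[C@@H:9]([CH:3]=[CH:5]2)[C@H:4]1C` are C1-C6 and C9-C4, and none has to be broken. The step drawn here, read from left to right, is a Diels-Alder reaction of a 2-pyrone with an alkene.

The pyrone `O=c1[cH:1][cH:5][cH:3][cH:9]o1` is a six-membered ring of five carbons and one oxygen, with a carbonyl carbon beside that oxygen. Going round from the ring oxygen, the carbons are C9, C3, C5 and C1, each with one hydrogen, and C1 is bonded to the carbonyl carbon. In the drawing with localised double bonds, these are C3-C9 and C1-C5. The alkene `C/[CH:4]=[CH:6]\OC` has its double bond between C6 and C4: C6 bears a methoxy group, C4 a methyl group, and the two groups stand on the same side of that double bond. The methoxy carbon C6 bonds to C1, and the methyl carbon C4 bonds to C9, the carbon on the ring oxygen. C3-C9, C1-C5 and C6-C4 each drop to a single bond, and C5-C3 rises to a double bond. The product `CO[C@@H:6]1[C@H:4](C)[C@@H:9]2[CH:3]=[CH:5][C@H:1]1C(=O)O2` has a new six-membered all-carbon ring, C1, C6, C4, C9, C3 and C5, bridged from C1 to C9 by the ester group.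

Electronic energies in the gas phase, barriers from the separated molecules; both levels on geometries from B3LYP-D3(BJ)/def2-SVP. 23.5 kcal/mol at B3LYP/def2-SVP, 13.5 kcal/mol at B3LYP-D3(BJ)/def2-SVP: this step's barrier moves by -10.0 kcal/mol between the two. Eight of ten of the 180 steps of its class computed alike show a move between -13.5 kcal/mol and -11.0 kcal/mol, with a median of -12.4 kcal/mol: this step lies over the upper end of that span. Take the barrier at B3LYP/def2-SVP of a next step computed alike and add the median of its class; the barrier at B3LYP-D3(BJ)/def2-SVP should lie within 1.4 kcal/mol of that: it held in eight of ten or more of these steps. 10.0 kcal/mol is this step's miss with nothing added, 2.4 kcal/mol its miss with the median added (23.5 kcal/mol gives 11.1 kcal/mol, against 13.5 kcal/mol at B3LYP-D3(BJ)/def2-SVP); the second is outside the allowance. This step is one of the 180 steps counted.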